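The question is how high the barrier of the step `[CH2:4]=[N+:7]=[N-:8].Clc1ccc(C[C:1]#[CH:6])cc1>>Clc1ccc(C[C:1]2=[CH:6][CH2:4][N:7]=[N:8]2)cc1` stands, and how far the quoted number moves with the way it is obtained. C4 of `[CH2:4]=[N+:7]=[N-:8]` carries two hydrogens and a double bond to N7, and N8 is the terminal nitrogen. In `[CH:6]#[C:1]Cc1ccc(Cl)cc1`, C6 carries one hydrogen and C1 carries the para-chlorobenzyl group. Two bonds form, C4-C6 and N8-C1, C1-C6 drops from a triple to a double bond, and C4-N7 drops to a single bond. The ring of `Clc1ccc(C[C:1]2=[CH:6][CH2:4][N:7]=[N:8]2)cc1` has five atoms: C1, C6, C4, N7 and N8. As drawn, from left to right, this step is a 1,3-dipolar cycloaddition of a diazo compound to an alkyne.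

The forecaster pictured the diazo compound as a small and reactive dipole. The forecaster judged the alkyne unactivated, and it reasoned that the alkyl substituent would leave its acceptor orbital unlowered. The forecaster expected the barrier to stand somewhat above those of electron-poor alkenes and alkynes. The forecaster reasoned that two pi bonds would be traded for two new sigma bonds. The forecaster argued that an alkyne should release more energy than an alkene. It expected a negative reaction energy.

For all that comes next, energies are given in electronic energy at ωB97M-V/def2-TZVP//B3LYP-D3(BJ)/def2-SVP in the gas phase and a barrier is counted from the separated molecules, unless something else is named. The calculation gives a barrier of 16.6 kcal/mol in electronic energy above the separated molecules at ωB97M-V/def2-TZVP//B3LYP-D3(BJ)/def2-SVP in the gas phase. On the height of the saddle point, the blind forecast of 14.0 kcal/mol for the barrier in electronic energy above the separated molecules at ωB97M-V/def2-TZVP//B3LYP-D3(BJ)/def2-SVP in the gas phase came out 2.6 kcal/mol too low.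

Turning to the level of theory, one set of structures, the saddle point and the minima on both sides as optimised at B3LYP-D3(BJ)/def2-SVP, gives a barrier in electronic energy above the separated molecules in the gas phase of 13.2 kcal/mol at B3LYP-D3(BJ)/def2-SVP, 16.1 kcal/mol at B3LYP/6-31G(d), 11.3 kcal/mol at B3LYP-D3(BJ)/6-31G(d) and 16.6 kcal/mol at ωB97M-V/def2-TZVP. Taken one at a time, with B3LYP-D3(BJ)/def2-SVP as the reference, B3LYP/6-31G(d)//B3LYP-D3(BJ)/def2-SVP gives a barrier, counted from the separated molecules, that is 2.9 kcal/mol higher, in electronic energy in the gas phase. On the other side, with B3LYP-D3(BJ)/def2-SVP as the reference, B3LYP-D3(BJ)/6-31G(d)//B3LYP-D3(BJ)/def2-SVP gives a barrier, counted from the separated molecules, that is 1.9 kcal/mol lower, in electronic energy in the gas phase.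

The medium comes last: the barrier, counted from the separated molecules, rises by 1.3 kcal/mol on the way from the gas phase into a conductor-like polarizable continuum model of acetonitrile, at B3LYP-D3(BJ)/def2-SVP, in electronic energy. In the second model of that solvent, the barrier, counted from the separated molecules, moves by 0.1 kcal/mol on the way from the gas phase into the SMD (solvation model based on density) continuum model of acetonitrile, at B3LYP-D3(BJ)/def2-SVP, in electronic energy: the two values count as about the same. In the other solvent, the barrier, counted from the separated molecules, moves by 0.7 kcal/mol on the way from the gas phase into a conductor-like polarizable continuum model of toluene, at B3LYP-D3(BJ)/def2-SVP, in electronic energy: the two values count as about the same. In its second model, the barrier, counted from the separated molecules, moves by 0.3 kcal/mol on the way from the gas phase into the SMD (solvation model based on density) continuum model of toluene, at B3LYP-D3(BJ)/def2-SVP, in electronic energy: the two values count as about the same.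

The path ends with a -54.2 kcal/mol reaction energy in electronic energy between the minima at the two ends of the path at ωB97M-V/def2-TZVP//B3LYP-D3(BJ)/def2-SVP in the gas phase. The geometry's own level reports a -50.7 kcal/mol reaction energy in electronic energy between the minima at the two ends of the path at B3LYP-D3(BJ)/def2-SVP in the gas phase. The two sides taken apart show a -58.7 kcal/mol reaction energy in electronic energy between the separate, relaxed molecules of the two sides at ωB97M-V/def2-TZVP//B3LYP-D3(BJ)/def2-SVP in the gas phase. The blind forecast of -46.0 kcal/mol for the reaction energy in electronic energy between the separate, relaxed molecules of the two sides at ωB97M-V/def2-TZVP//B3LYP-D3(BJ)/def2-SVP in the gas phase came out 12.7 kcal/mol too high.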